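The bonds to be made and broken are named by the atom labels of the reaction `CC(=O)/[CH:5]=[N+:1](/C)[O-:7].O=C[CH:2]=[CH2:4]>>CC(=O)[C@@H:5]1[N:1](C)[O:7][C@@H:2](C=O)[CH2:4]1`. The step drawn here, read from left to right, is a 1,3-dipolar cycloaddition of a nitrone to an alkene. Two bonds form, C5-C4 and O7-C2. C5-N1 drops to a single bond, and C4-C2 drops to a single bond. N1-O7 is drawn as a single bond on both sides of the arrow. The nitrone `CC(=O)/[CH:5]=[N+:1](/C)[O-:7]` carries its reacting atoms as a chain of three, C5, N1 and O7, with a double bond between C5 and N1, a positive formal charge on N1 and a negative formal charge on O7. C5 bears one hydrogen and an acetyl group, and N1 bears a methyl group. The alkene `O=C[CH:2]=[CH2:4]` is propenal. Its C4 is a methylene end with two hydrogens, and its C2 bears one hydrogen and a formyl group, whose carbonyl stands next to the carbon-carbon double bond. The two molecules join with a definite orientation: C5 of the nitrone bonds to the methylene end C4, and O7 bonds to C2, the alkene carbon that holds the formyl group. At the saddle point the reacting atoms form a ring of five atoms, and the transition state is endo. The product `CC(=O)[C@@H:5]1[N:1](C)[O:7][C@@H:2](C=O)[CH2:4]1` contains a new saturated five-membered ring with a neutral nitrogen and no formal charges. In it, C5 bears the acetyl group and C2 the formyl group, and each of these two carbons is a stereocentre with its configuration drawn. On geometries from B3LYP-D3(BJ)/def2-SVP throughout: electronic energies in the gas phase, with barriers from the separated molecules. At B3LYP-D3(BJ)/def2-SVP this step's barrier is 3.3 kcal/mol, at ωB97M-V/def2-TZVP 9.2 kcal/mol: a move by +5.9 kcal/mol. That move has a median of +5.3 kcal/mol in its class (299 steps computed alike) and runs from +4.1 kcal/mol to +6.8 kcal/mol in eight of ten: this step lies inside that span. The barrier at B3LYP-D3(BJ)/def2-SVP with the class's median added came within 1.5 kcal/mol of the barrier at ωB97M-V/def2-TZVP in eight of ten or more of these steps: allow for as much on a next step of the class. For this step too the sum came within the allowance: 8.6 kcal/mol, 0.6 kcal/mol from its barrier at ωB97M-V/def2-TZVP.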